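Bonds to make and break in `COC[C:7]#[N+:5][CH-:1]/[CH:6]=[CH:4]\[CH3:3]>>COC/[CH:7]=[N:5]/[CH:1]=[CH:6]\[CH:4]=[CH2:3]`: H3-C7 forms, H3-C3 breaks. As drawn, from left to right, this step is a [1,6] shift of hydrogen from a methyl group, cis to the dipole on the far carbon of the vinyl group, to the nitrile carbon of a C-vinyl nitrile ylide, giving a 2-azatriene. The reactant is neutral overall but carries formal charges on two atoms: plus on N5, minus on C1. N5 stands between C1 and C7, with a triple bond to C7. C7 has no hydrogen and carries a methoxymethyl group. C1 holds one hydrogen and bonds to C6. C6 has a double bond to C4, and C4 bears C3, the methyl carbon that holds H3. In the product both formal charges are gone, and C7, now holding the former H3, has a double bond to N5. C3-C4 rises to a double bond, C6-C1 rises to a double bond, and C4-C6 drops to a single bond. C3 ends as a terminal methylene. Nothing was optimised in a solvent model: the gas-phase geometries are kept, and the energy in such a model is computed on them as they are; barriers are told in electronic energy, at B3LYP-D3(BJ)/def2-SVP; barriers are heights above the reactant at its lowest located minimum. In the gas phase this step's barrier is 12.4 kcal/mol; in a conductor-like polarizable continuum model of acetonitrile it is 13.6 kcal/mol: the change of medium shifts the barrier by +1.2 kcal/mol. Looking at all 166 counted steps of this class, a median shift of +1.2 kcal/mol is found, and a span of +0.8 kcal/mol to +1.5 kcal/mol for eight of ten; this step is not one of the counted; it lies within that span. Should a further step of the class come up, the barrier in the gas phase plus 1.2 kcal/mol serves as the estimate of the one in the conductor-like model of acetonitrile, the margin being 0.4 kcal/mol (so far does the span reach from its median); the margin tells how well the one medium's barrier can stand in for the other's, nothing on the continuum model's accuracy. For the step at hand, 12.4 kcal/mol plus 1.2 kcal/mol gives 13.6 kcal/mol, the very value computed in the conductor-like model of acetonitrile, to the tenth; the barrier in the gas phase, left as it is, lies 1.2 kcal/mol from the value computed in the conductor-like model of acetonitrile.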